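On seeing the structures, the forecaster thought of a group transfer of the ene type through a ring of six reacting atoms. To name the molecules: partner A is `N[CH:2]=[C:4]1C[CH2:1]1`, which bears C1, C2, C4 and H1, and partner B is `[O:8]=[CH:9]O`, which bears O8 and C9. The whole change, with labels, is `O[CH:9]=[O:8].N[CH:2]=[C:4]1C[CH2:1]1>>N[CH:2]([CH:9](O)[OH:8])[C:4]1=[CH:1]C1`.

What has to happen can be read from the drawing. C9-C2 forms between the two molecules. The hydrogen H1 leaves the three-membered ring, so C1-H1 breaks and O8-H1 forms. The double bond drawn at C2-C4 drops to a single bond, C4-C1 rises to a double bond inside the small ring, and C9-O8 drops to a single bond.

How high should the barrier be? The forecaster reasoned, mistakenly, that the amino group on C2 would make that carbon a good nucleophile (in an enamine the nucleophilic carbon is the far one, here C4) and so would ease the new carbon-carbon bond. Against this, it reasoned that a hydrogen on a cyclopropane carbon should be bound unusually firmly. The forecaster argued that moving the double bond into the three-membered ring would carry an extra cost. The forecaster judged the acid carbonyl to be a weaker electrophile than an aldehyde would be. On balance it expected an energetically costly step with a barrier above that of an ordinary carbonyl ene reaction.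

Where on the path should the transition state lie? The forecaster reasoned that an energy-consuming step should have a transition state that looks like the product. It expected the hydrogen to be past the midpoint of its transfer, with C1-H1 stretched and with O8-H1 close to the length of a hydroxyl bond.

What does the saddle point look like? The calculation gives C9-C2 at 2.03 Å and O8-H1 at 1.13 Å and C1-H1 at 1.50 Å at the transition state. For reference, the path starts with a C1-H1 distance of 1.10 Å at the reactant end of the path and it ends with an O8-H1 distance of 0.97 Å at the product end of the path. The stationary point has a single imaginary frequency of 1028i cm-1. In that mode the hydrogen does the moving: of the stretching of the three forming and breaking bonds in the imaginary mode, C1-H1 makes up 52%, and of the stretching of the three forming and breaking bonds in the imaginary mode, O8-H1 makes up 43%.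

How far have the bonds changed? A word on the measures: the bond orders are of Wiberg's kind, in the IAO basis and the charges are IAO charges, at B3LYP-D3(BJ)/def2-SVP. By the calculation, C1-H1 has made 68% of its change in bond order at the transition state, and O8-H1 has made 64% of its change in bond order. For the carbon-carbon bond, C9-C2 has made 50% of its change in bond order. Over all of them, the three forming and breaking bonds have made 61% of their change in bond order on average. The calculation also finds that the path runs in one stage.

How high is the climb? The convention comes in here: barriers are counted from the separated molecules; unless something else is named they are given in electronic energy, in the gas phase, at ωB97M-V/def2-TZVP//B3LYP-D3(BJ)/def2-SVP. The calculation gives a barrier of 52.5 kcal/mol in electronic energy above the separated molecules at ωB97M-V/def2-TZVP//B3LYP-D3(BJ)/def2-SVP in the gas phase. The other functionals were tried as well: on this one geometry the barrier in electronic energy above the separated molecules in the gas phase comes to 46.9 kcal/mol at B3LYP-D3(BJ)/def2-SVP, 50.3 kcal/mol at M06-2X/def2-TZVP and 52.5 kcal/mol at ωB97M-V/def2-TZVP.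

Now the verdicts, item by item. On the barrier: the blind forecast of 46.0 kcal/mol for the barrier in electronic energy above the separated molecules at ωB97M-V/def2-TZVP//B3LYP-D3(BJ)/def2-SVP in the gas phase came out 6.5 kcal/mol too low. On the place of the transition state: the blind forecast that the transition state would be late holds: this is a late transition state. On the bond to oxygen: the blind forecast of 1.12 Å for O8-H1 at the transition state came out 0.01 Å too short, which counts as a hit. On the bond to the ring carbon: the forecast of 1.48 Å for C1-H1 came out 0.02 Å too short, which counts as a hit.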